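The first thought on seeing the structures would be that the three-atom unit around the charged nitrogen carries no substituents at all. The step as drawn is `[CH2:5]=[NH+:9][CH2-:6].C[CH:3]=[CH2:1]>>C[C@@H:3]1[CH2:6][NH:9][CH2:5][CH2:1]1`. As drawn, from left to right, this step is a 1,3-dipolar cycloaddition of an azomethine ylide to an alkene. Partner A is `[CH2:5]=[NH+:9][CH2-:6]`, which bears C5, C6 and N9, and partner B is `[CH2:1]=[CH:3]C`, which bears C1 and C3. Partner A has a nitrogen flanked by two carbons, C5 and C6, each with two hydrogens, and the nitrogen carries one hydrogen. Partner B has one carbon-carbon double bond, C1-C3, with a methyl group on C3 and only hydrogens on C1. The drawing joins C5 to C1 and C6 to C3, so C5-C1 and C6-C3 are the two new bonds. The product is a saturated five-membered ring with nitrogen in it and the methyl group on C3.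

The forecaster reasoned that so bare a partner A would lie high in energy and have a small gap to partner B. It concluded that the barrier should be low and that the transition state should be early. The forecaster pictured long forming bonds at that point. The forecaster argued that the methyl group on C3 was the one feature able to make the two forming bonds unequal. It reasoned that this group would hold back C6-C3. It expected C5-C1 to be the shorter of the two and C6-C3 to be the longer.

Now the calculation, starting with geometry. The saddle point between the two sides carries a single imaginary frequency of 299i cm-1. Take the end of partner B that holds only hydrogens: the optimised structure has C5-C1 measuring 2.50 Å at the transition state. The forecast of 2.22 Å for C5-C1 proved 0.28 Å too short. At the methyl-bearing end, the structure has C6-C3 measuring 2.47 Å. The forecast of 2.38 Å for C6-C3 proved 0.09 Å too short, which counts as a hit. The finished ring carries C5-C1 measuring 1.55 Å at the product end of the path and C6-C3 measuring 1.55 Å.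

How far have the bonds come at the saddle point? By bond order is meant the Wiberg bond order in the IAO basis, by charge the IAO charge, at B3LYP-D3(BJ)/def2-SVP. The two new contacts show C5-C1 with a bond order of 0.25 at the transition state and C6-C3 with a bond order of 0.25. The old framework stands at C5-N9 with a bond order of 1.35, N9-C6 with a bond order of 1.34 and C1-C3 with a bond order of 1.69. The two forming bonds have made 23% of their change in bond order on average. The blind forecast that the transition state would be early holds: this is an early transition state. As to timing, along the path C5-C1 and C6-C3 change together. In the motion across the saddle point, C5-C1 makes up 48% of the stretching of the two forming bonds in the imaginary mode, and C6-C3 makes up 52% of the stretching of the two forming bonds in the imaginary mode.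

Next, the carbons of partner A. The calculation has C5 with a charge of -0.36 e at the reactant end of the path and C5 with a charge of -0.29 e at the transition state. The other end of the unit shows C6 with a charge of -0.37 e at the reactant end of the path and C6 with a charge of -0.30 e at the transition state.

That leaves the energies. For these, here the level is ωB97M-V/def2-TZVP//B3LYP-D3(BJ)/def2-SVP in the gas phase, energies are told in electronic energy and a barrier is measured from the separated molecules, save where something else is named. Getting the two partners into shape has a price, and the electronic distortion energy of partner B at B3LYP-D3(BJ)/def2-SVP in the gas phase, 4.5 kcal/mol, is smaller than that of partner A, 5.9 kcal/mol. Against that cost stands an electronic interaction energy of -10.8 kcal/mol between the two distorted partners at the transition state at B3LYP-D3(BJ)/def2-SVP in the gas phase. Over the whole step, from the two partners to the ring, the calculation gives a reaction energy that comes to -72.0 kcal/mol between the separate, relaxed molecules of the two sides, in electronic energy at ωB97M-V/def2-TZVP//B3LYP-D3(BJ)/def2-SVP in the gas phase.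

Now the climb itself. Starting from the pair held in contact, the saddle point stands at a barrier of 4.5 kcal/mol above the complex of the two partners, in electronic energy at ωB97M-V/def2-TZVP//B3LYP-D3(BJ)/def2-SVP in the gas phase. Starting from the partners apart, the calculation arrives at a barrier of 1.7 kcal/mol above the separated molecules, in electronic energy at ωB97M-V/def2-TZVP//B3LYP-D3(BJ)/def2-SVP in the gas phase. The blind forecast of 7.0 kcal/mol for the barrier in electronic energy above the separated molecules at ωB97M-V/def2-TZVP//B3LYP-D3(BJ)/def2-SVP in the gas phase proved 5.3 kcal/mol too high.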